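`C[CH:2](C)[C:9](=O)[C:6]#[C:4]N`

Let us start with the bonds. C2-C6 forms and C2-C9 breaks, and that is all the drawn structures ask of the sigma framework. Here is the whole step with its labels: `C[CH:2](C)[C:9](=O)[C:6]#[C:4]N>>C[CH:2](C)[C:6]([C-:4]=[NH2+])=[C:9]=O`.

In the reactant `C[CH:2](C)[C:9](=O)[C:6]#[C:4]N` the isopropyl carbon C2 is attached to the carbonyl carbon C9, and C9 is attached to C6, one end of the triple bond. The other end, C4, carries the amino group. In the product `C[CH:2](C)[C:6]([C-:4]=[NH2+])=[C:9]=O` C2 has moved over to the neighbouring carbon C6. C9 keeps its oxygen, and C9-C6 rises to a double bond, so we now have a ketene unit. The bond between C6 and C4 is drawn single in the product, the bond between C4 and nitrogen rises to a double bond, and C4 bears a formal negative charge next to a positively charged nitrogen.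

So the isopropyl group migrates from one carbon to the adjacent one. At the saddle point the reacting atoms C2, C9 and C6 form a ring of three atoms.

The saddle point and the minima on both sides of it are optimised at B3LYP-D3(BJ)/def2-SVP, and every other level we look at is a single point on those geometries. Now the questions for the board. How high is the barrier for this migration? How much does that number move when we change the level?

We need a convention here: energies are given in electronic energy at B3LYP-D3(BJ)/def2-SVP in the gas phase, unless something else is named, and a barrier is counted from the minimum at the reactant end of the path.

We take the shifts ahead of the absolute values, beginning with the level that keeps the basis set of the geometries. The calculation tells us that in electronic energy in the gas phase, the change from B3LYP-D3(BJ)/def2-SVP to B3LYP/def2-SVP//B3LYP-D3(BJ)/def2-SVP raises the barrier, counted from the minimum at the reactant end of the path, by 1.2 kcal/mol.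

Then we go on to the other functional with its own basis set, where the calculation finds that in electronic energy in the gas phase, the change from B3LYP-D3(BJ)/def2-SVP to M06-2X/def2-TZVP//B3LYP-D3(BJ)/def2-SVP raises the barrier, counted from the minimum at the reactant end of the path, by 4.2 kcal/mol.

What are the barriers themselves, in that order of levels? According to the calculation, on the geometries optimised at B3LYP-D3(BJ)/def2-SVP, the saddle point's and those of the minima on both sides, the barrier in electronic energy above the minimum at the reactant end of the path in the gas phase comes to 48.5 kcal/mol at B3LYP-D3(BJ)/def2-SVP, 49.7 kcal/mol at B3LYP/def2-SVP and 52.7 kcal/mol at M06-2X/def2-TZVP.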